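In the reactant `C[B:4](C)[C@H:3]1[CH:5]=[CH:8][CH:6]=[C:7]1c1ccccc1`, the dimethylboryl group sits through its boron, B4, on the saturated ring carbon C3, which also bears one hydrogen, and the phenyl group sits on the neighbouring ring carbon C7, which is doubly bonded to C6. The step as drawn is `C[B:4](C)[C@H:3]1[CH:5]=[CH:8][CH:6]=[C:7]1c1ccccc1>>C[B:4](C)[C@@:7]1(c2ccccc2)[CH:3]=[CH:5][CH:8]=[CH:6]1`. The step drawn here, read from left to right, is a [1,5]-sigmatropic shift of a boryl group around a cyclopentadiene ring.

Reading the two sides against each other, the B4-C3 bond breaks and a new bond B4-C7 forms. C3-C5 rises to a double bond and C6-C8 rises to a double bond, while C8-C5 drops to a single bond and C7-C6 drops to a single bond. In the product, C7 is a saturated ring carbon that carries both the boryl group and the phenyl group.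

From the structures the forecaster reasoned that the empty p orbital of boron could bridge both carbons at once. It reasoned that donation from the ring into boron would make the shift easy. The forecaster reasoned that the phenyl group on the left would be conjugated with the diene. It thought that saturating C7 would cut the phenyl group off from that diene. It judged that a tertiary alkyl partner for boron would repay too little of that loss. The step should then lie uphill.

What follows is electronic energy at ωB97M-V/def2-TZVP on geometries from B3LYP-D3(BJ)/def2-SVP in the gas phase wherever nothing else is named, with each barrier counted from the reactant at its lowest located minimum. The calculation finds a 7.4 kcal/mol barrier in electronic energy above the reactant at its lowest located minimum at ωB97M-V/def2-TZVP//B3LYP-D3(BJ)/def2-SVP in the gas phase for this shift. On the height of the saddle point, the blind forecast of 12.0 kcal/mol for the barrier in electronic energy above the reactant at its lowest located minimum at ωB97M-V/def2-TZVP//B3LYP-D3(BJ)/def2-SVP in the gas phase was 4.6 kcal/mol too high.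

That number is one of several that the same saddle point can carry. With the zero-point term comes a 7.2 kcal/mol barrier in electronic energy with zero-point energy above the reactant at its lowest located minimum at ωB97M-V/def2-TZVP//B3LYP-D3(BJ)/def2-SVP in the gas phase. Enthalpy gives a 6.7 kcal/mol barrier in enthalpy above the reactant at its lowest located minimum at ωB97M-V/def2-TZVP//B3LYP-D3(BJ)/def2-SVP in the gas phase.

The free energy of activation is the free-energy gap between the saddle point and the reactant, the quantity that enters the rate constant. The harmonic treatment yields an 8.5 kcal/mol barrier in free energy (harmonic, 1 atm) above the reactant at its lowest located minimum at ωB97M-V/def2-TZVP//B3LYP-D3(BJ)/def2-SVP in the gas phase. The change of standard state gives an 8.5 kcal/mol barrier in free energy (harmonic, 1 M) above the reactant at its lowest located minimum at ωB97M-V/def2-TZVP//B3LYP-D3(BJ)/def2-SVP in the gas phase. The treatment of the low modes brings an 8.0 kcal/mol barrier in free energy (low modes after Grimme, 1 atm) above the reactant at its lowest located minimum at ωB97M-V/def2-TZVP//B3LYP-D3(BJ)/def2-SVP in the gas phase. With the same change of standard state comes an 8.0 kcal/mol barrier in free energy (low modes after Grimme, 1 M) above the reactant at its lowest located minimum at ωB97M-V/def2-TZVP//B3LYP-D3(BJ)/def2-SVP in the gas phase.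

The next question is how far the number depends on the functional. With the saddle point and the minima on both sides kept as optimised at B3LYP-D3(BJ)/def2-SVP, the barrier in electronic energy above the reactant at its lowest located minimum in the gas phase comes to 9.6 kcal/mol at B3LYP-D3(BJ)/def2-SVP, 7.2 kcal/mol at M06-2X/6-311+G(d,p), 6.8 kcal/mol at PBE0-D3(BJ)/def2-SVP, 8.7 kcal/mol at ωB97X-D/def2-TZVP and 7.4 kcal/mol at ωB97M-V/def2-TZVP. Set against the functional of the geometries, going from B3LYP-D3(BJ)/def2-SVP to M06-2X/6-311+G(d,p)//B3LYP-D3(BJ)/def2-SVP, in electronic energy in the gas phase, lowers the barrier, counted from the reactant at its lowest located minimum, by 2.4 kcal/mol. Beside it, going from B3LYP-D3(BJ)/def2-SVP to PBE0-D3(BJ)/def2-SVP//B3LYP-D3(BJ)/def2-SVP, in electronic energy in the gas phase, lowers the barrier, counted from the reactant at its lowest located minimum, by 2.8 kcal/mol. Next, going from B3LYP-D3(BJ)/def2-SVP to ωB97X-D/def2-TZVP//B3LYP-D3(BJ)/def2-SVP, in electronic energy in the gas phase, moves the barrier, counted from the reactant at its lowest located minimum, by 0.9 kcal/mol, which counts as about the same.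

Where does the step lead? The path ends with a reaction energy of 5.9 kcal/mol in electronic energy between the minima at the two ends of the path at ωB97M-V/def2-TZVP//B3LYP-D3(BJ)/def2-SVP in the gas phase. The two sides show a reaction energy of 5.9 kcal/mol in electronic energy between the separate, relaxed molecules of the two sides at ωB97M-V/def2-TZVP//B3LYP-D3(BJ)/def2-SVP in the gas phase. The functional of the geometries gives a reaction energy of 8.0 kcal/mol in electronic energy between the minima at the two ends of the path at B3LYP-D3(BJ)/def2-SVP in the gas phase. The blind forecast of 4.0 kcal/mol for the reaction energy in electronic energy between the separate, relaxed molecules of the two sides at ωB97M-V/def2-TZVP//B3LYP-D3(BJ)/def2-SVP in the gas phase was 1.9 kcal/mol too low, which counts as a hit.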